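Every bond stays in place on both sides of the step, and the same drawing serves for both ends: `c1cc(ccc1)C(=O)CCC1[CH2:6][N:3]([C:2]([C:5]([c:4]2c[nH]c3c2c(cnc3-n2nc(nc2)C)OC)=O)=[O:7])[CH2:1]1`. The energies and geometries were computed with the neural network potential OrbMol v2. The core is a pyrrole fused to a pyridine, with a methoxy group and a methyl triazole on the pyridine ring. The triazole is joined through one of its ring nitrogens, and the pyrrole nitrogen keeps its hydrogen. From the pyrrole carbon C4 hangs the ketone carbon C5, and C5 is bonded to C2, which carries O7 and N3. These adjacent carbonyl groups link the core to an azetidine ring. N3 sits in that ring with C1 and C6 as its neighbours, and the ring carbon between them carries a chain ending in a phenyl ketone. The step is a turn about the carbon-nitrogen bond of a tertiary amide. The drawing makes C1 and C6 equivalent: the two ends differ only in how the rest is folded.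

The drawing leaves several things open. Which ring carbon faces O7 at each end? What happens to the shape at N3 on the way up? How far does C2-N3 stretch? Does C5-C2 stay still while C2-N3 moves? And what does the passage cost?

At the outset C1 stands on the side of O7, and at the finish C6 does. The torsion angle O7-C2-N3-C1 passes from about 20° through -45° at the top to about 175°. At the top the dihedral angle O7-C2-N3-C6 comes to 57°; it is about 160° at the outset and about 5° at the finish. At the top C1 and C6 straddle the carbonyl plane and lean toward O7. The sum of the three bond angles at N3 goes from 351° at the outset to about 320° at the top and to 360° at the finish.

Now for the bond lengths around the moving part. At the outset C2-N3 is 1.34 Å, at the top 1.42 Å, at the finish 1.33 Å. At the top C2-O7 comes to 1.20 Å; it is 1.22 Å at the outset and 1.22 Å at the finish. A turn about C5-C2 comes with the motion. At the top the tilt about C5-C2, counted from flat, comes to about 50°; it is about 85° at the outset and about 40° at the finish. C2-C5 is 1.53 Å at the top, against 1.53 Å at the outset and 1.54 Å at the finish. Only one of the two ways over the top was calculated.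

Now to the cost of the passage. Barriers count from the starting minimum, as gas-phase electronic energy. The climb takes a barrier of 20.3 kcal/mol. One starting conformer underlies the barrier. The same saddle gives 15.7 kcal/mol for the reverse step. Counted from the start, the final form is 4.6 kcal/mol higher. The potential approximates ωB97M-V/def2-TZVPD.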